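I start with the drawing. Here is the cyanomethyl member: `C[C:7](=O)[O:8]/[CH:6]=[C:3](/CC#N)[C:2](C)=[O:9]`. An acetyl group sits on O8, with C7 as its carbonyl carbon. O8 sits on C6, and C6 is double-bonded to C3. C3 carries a ketone carbon, C2, with its oxygen O9. C3 also carries the cyanomethyl group. Now the other member: `C[C:7](=O)[O:8]/[CH:6]=[C:3](/OC(F)(F)F)[C:2](C)=[O:9]`. I see one change. The group on C3 is a trifluoromethoxy group, joined through oxygen, where the first member has a methylene carbon.

Next the step: `C[C:7](=O)[O:8]/[CH:6]=[C:3](/CC#N)[C:2](C)=[O:9]>>C[C:7](=O)[O:9]/[C:2](C)=[C:3](/CC#N)[CH:6]=[O:8]`. O9-C7 forms. O8-C7 breaks. The acetyl group moves from one oxygen to the other, and C6 ends up as an aldehyde carbon. I place the changed group now. As drawn, it sits on neither C7, O8 nor O9. It sits on C3, next to C2 and C6, in the middle of the chain between the two oxygens.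

The forecaster pictured that chain as enolate-like at the transition state, with negative charge spread over O8, C3 and O9. The forecaster judged the cyanomethyl group close to a neutral reference. It reasoned that the trifluoromethoxy oxygen would be a poor donor. It reasoned that strong inductive withdrawal would remain on C3. That withdrawal should stabilize the frame and bring down the barrier of the trifluoromethoxy member. The forecaster expected only a partial effect, since the charge would sit mainly on the two oxygens.

Energies are given in electronic energy at ωB97M-V/def2-TZVP//B3LYP-D3(BJ)/def2-SVP in the gas phase, unless something else is named, and a barrier is counted from the reactant at its lowest located minimum. The blind forecast that the trifluoromethoxy member would have the lower barrier holds: the barrier in electronic energy above the reactant at its lowest located minimum at ωB97M-V/def2-TZVP//B3LYP-D3(BJ)/def2-SVP in the gas phase for the trifluoromethoxy member, 16.6 kcal/mol, is lower than that for the cyanomethyl member, 20.0 kcal/mol. On the size of the gap, the blind forecast of 1.5 kcal/mol for the gap by which the trifluoromethoxy member would lie below the other, both barriers taken in electronic energy above the reactant at its lowest located minimum at ωB97M-V/def2-TZVP//B3LYP-D3(BJ)/def2-SVP in the gas phase, came out 1.9 kcal/mol too small, which counts as a hit. From member to member, the barrier in electronic energy above the reactant at its lowest located minimum at ωB97M-V/def2-TZVP//B3LYP-D3(BJ)/def2-SVP in the gas phase of the trifluoromethoxy member lies 3.4 kcal/mol below that of the cyanomethyl member.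

I ask about the two bonds at C7 now. O9-C7 at the transition state of the cyanomethyl member, 1.76 Å, and O8-C7, 1.78 Å, are about the same. I repeat the check on the other member: O9-C7 at the transition state of the trifluoromethoxy member, 1.79 Å, and O8-C7, 1.80 Å, are about the same. I turn to bond orders: the bond orders are of Wiberg's kind, in the IAO basis, at B3LYP-D3(BJ)/def2-SVP. The two members are about the same in the O9-C7 distance, the O8-C7 distance, the mean share of their change in bond order that the two forming and breaking bonds have made and the synchronicity, all at the transition state. I locate the saddle point on the path: the transition state is central in both members.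

Next I ask where the step ends. The reaction energy in electronic energy between the reactant and the product, each at its lowest located minimum at ωB97M-V/def2-TZVP//B3LYP-D3(BJ)/def2-SVP in the gas phase for the trifluoromethoxy member, 1.2 kcal/mol, is lower than that for the cyanomethyl member, 3.8 kcal/mol. One pair of barriers remains. The barrier in electronic energy above the reactant at its lowest located minimum at B3LYP-D3(BJ)/def2-SVP in the gas phase for the trifluoromethoxy member, 13.8 kcal/mol, is lower than that for the cyanomethyl member, 18.0 kcal/mol.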